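`N#CCC[N+:2]([B-:6](F)(F)[CH2:8][CH:5]=[CH2:7])=[CH2:3]`

The ring of reacting atoms at the saddle point counts six atoms, C3, N2, B6, C8, C5 and C7, in a boat shape, for the reaction `N#CCC[N+:2]([B-:6](F)(F)[CH2:8][CH:5]=[CH2:7])=[CH2:3]>>N#CCC[N:2]([B:6](F)F)[CH2:3][CH2:7][CH:5]=[CH2:8]`. The step drawn here, read from left to right, is a transfer of the allyl group from boron to the imine carbon within the adduct of an allylborane with an imine, over a ring of six, giving an aminoborane. In the reactant `[CH2:7]=[CH:5][CH2:8][B-:6](F)(F)[N+:2](=[CH2:3])CCC#N`, N2 and B6 are bonded to each other, N2 with a formal positive charge and B6 with a formal negative charge. N2 also carries a two-carbon chain that ends in the cyano group, and it is double-bonded to C3, a methylene carbon. B6 also carries two fluorine atoms and the allyl group, which it holds through C8. C8 is joined to C5, and C5 is double-bonded to the terminal methylene carbon C7. C7-C3 forms, a new carbon-carbon bond between that terminal carbon and the imine carbon, and C8-B6 breaks. C5-C8 rises to a double bond, C7-C5 drops to a single bond, and N2-C3 drops to a single bond. In the product `[CH2:8]=[CH:5][CH2:7][CH2:3][N:2](CCC#N)[B:6](F)F`, which carries no formal charges, C3 bears C7 and N2, B6 bears N2 and the two fluorine atoms, and C8 is the terminal methylene carbon. Both barriers count from the reactant at its lowest located minimum, at B3LYP-D3(BJ)/def2-SVP, with geometries and harmonic frequencies of that level, as an ideal gas at 298.15 K and 1 atm; in this class one molecule passes through the saddle point. A Gibbs free energy of activation adds to the electronic barrier the changes in zero-point energy, thermal enthalpy and, times minus the temperature, entropy. This step's barrier is 10.6 kcal/mol in electronic energy and 12.1 kcal/mol in free energy: a correction of +1.5 kcal/mol. Four in five corrections among 192 counted steps of this class fall between +1.0 kcal/mol and +2.4 kcal/mol; the median is +1.6 kcal/mol; the step told here lies inside that range. An estimate for a further step of the class: its electronic barrier and 1.6 kcal/mol on top, give or take 0.8 kcal/mol; at least four counted steps in five bear that out. Here: 10.6 kcal/mol plus 1.6 kcal/mol makes 12.2 kcal/mol, against 12.1 kcal/mol computed: 0.1 kcal/mol apart, inside the margin.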